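`C=C/[C:6](N)=[C:8](/[C:7](=O)O)[NH2:9]`

Read off the drawing: C6 carries a vinyl group and an amino group, C8 carries the amino group N9 and the carboxylic acid group through its carbon C7, and C6 and C8 share the double bond, as in `C=C/[C:6](N)=[C:8](/[C:7](=O)O)[NH2:9]>>C=C[C:6](N)([C:7](=O)O)[C-:8]=[NH2+:9]`. In this step a carbon-carbon bond forms, a carbon-carbon bond breaks, a carbon-nitrogen single bond becomes a double bond and a carbon-carbon double bond becomes a single bond; the steps of its class, steps that start from one molecule, taken from a public data set and computed anew, all share this pattern of bonds between the same elements. In the steps of one class the same bonds change and the same ones share an atom; the members have at most 10 non-hydrogen atoms. The reactant is a single neutral open-chain molecule, and its two alkene carbons, C6 and C8, carry four non-hydrogen substituents between them. N9 has two hydrogens and one bond to C8. Besides C8, C7 bears a carbonyl oxygen and a hydroxyl group. C7 is the atom that changes partner: C7-C8 breaks and C7-C6 forms. C8-C6 drops to a single bond, and C8-N9 rises to a double bond. At the saddle point three of the four labelled atoms form a ring, and the other labelled atom lies outside it. In the product C6 is a saturated carbon whose four neighbours are the vinyl carbon, the amino nitrogen, C7 and C8. C8 has two bonded neighbours, C6 and N9, and bears the formal negative charge, while N9, with its two hydrogens, bears the formal positive charge. Measured from the minimum at the reactant end of the path, the two barriers share one level, B3LYP-D3(BJ)/def2-SVP in the gas phase, which also gave geometries and harmonic frequencies; in this class one molecule passes through the saddle point. At absolute zero the vibrations still hold energy, the zero-point energy; its change up to the saddle point corrects the electronic barrier. This step has an electronic barrier of 65.2 kcal/mol; with zero-point energy it stands at 63.4 kcal/mol: a correction of -1.8 kcal/mol. -2.0 kcal/mol is the median correction over 110 of the class's steps, and -2.6 kcal/mol to -1.6 kcal/mol holds four in five of them; the step told here lies inside that range. To estimate a further step of this class, take 2.0 kcal/mol off its electronic barrier and expect to be within 0.6 kcal/mol, as for at least four in five counted steps. Here: 65.2 kcal/mol less 2.0 kcal/mol leaves 63.2 kcal/mol, against 63.4 kcal/mol computed: 0.2 kcal/mol apart, inside the margin.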